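Which groups sit on the reacting atoms? The step as drawn is `c1(ncc(O)cc1)C1CC[N:7](CC(Nc2cc(C)ccc2)=O)CC1.C[CH2:5][Br:2]>>Cc1cccc(NC(=O)C[N@+:7]2([CH2:5]C)CC[C@H](c3ccc(O)cn3)CC2)c1.[Br-:2]`. N7 is a ring nitrogen of the substrate, bonded to two ring carbons and to a methylene arm that runs to an amide carbonyl. C5 is the methylene carbon of the bromoethane, bonded to a methyl carbon and to Br2.

Which bonds change? N7-C5 forms and C5-Br2 breaks. The product carries a formal positive charge on N7, beside a bromide ion. The drawing shows an SN2 attack on an alkyl halide by a tertiary amine.

What would one expect from these structures? The forecaster reasoned that two neutral partners would become a separated charge pair with nothing around to carry that charge. The forecaster judged that the amide carbonyl would slightly reduce the density on an otherwise nucleophilic N7. It reasoned that the groups around N7 and the methyl group on C5 would each add to the barrier. The forecaster expected the large polarisable substrate to stabilise the charge-separated transition state. The forecaster expected a late transition state with C5-Br2 well stretched, because charge would have to build up before bromide could depart. It thought N7-C5 would be only moderately longer there than in the product.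

How long are the two bonds at the transition state? The optimised structures on either side give C5-Br2 at 1.96 Å at the path's start and N7-C5 measuring 1.51 Å at the path's product end. The saddle point itself shows lengths of 2.06 Å for N7-C5 and 2.50 Å for C5-Br2 in the transition structure. The forecast of 2.05 Å for N7-C5 is 0.01 Å shorter than the calculated value. On the breaking bond, the guess of 2.55 Å for C5-Br2 is 0.05 Å longer than the calculated value.

How far has each bond changed there? GFN2-xTB yielded the Wiberg bond orders and the charges. The transition state has N7-C5 with a bond order of 0.32 at the saddle point and C5-Br2 with a bond order of 0.55.

How high is the step? Barriers start from the complex of the two partners, as gas-phase electronic energy, where nothing else is named. The neural network potential OrbMol v2 produced both geometries and energies. The calculation returns a barrier of 35.3 kcal/mol. The blind forecast of 25.0 kcal/mol for the barrier lies 10.3 kcal/mol under the calculated value. The barrier comes from a single initial conformer. The potential stands in for ωB97M-V in def2-TZVPD.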